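Reading the drawing in `O=C[C@H]1C[C@H:4]1[C:3]#[N:1]>>O=C[C@H]1C[C@H:4]1[N+:1]#[C-:3]`, C4 sits in a cyclopropane ring, where it bears one hydrogen and the cyano group, and its two ring neighbours are a methylene carbon and the ring carbon that carries the formyl group. In this step, as in every member of its class, a carbon-nitrogen bond forms and a carbon-carbon bond breaks; the members are steps that start from one molecule, all from two public data sets and recomputed here. Membership goes by the changing bonds and by which of them share an atom, not by what else the molecule bears; the largest member has 10 non-hydrogen atoms. Within the cyano group, C3 is the carbon, held to C4 by a single bond and to N1 by a triple bond, and N1 is the terminal atom, bonded to nothing but C3. Neither atom carries a formal charge in the reactant. The step is an isomerisation: reactant and product have the same atoms, and the only atoms with a change of bonding partner are C4, C3 and N1. C4-C3 breaks and C4-N1 forms, both at C4, which exchanges one end of the same two-atom unit for the other. New in the product is the isocyano group: C4 now bears N1, N1 has a formal positive charge and a triple bond to C3, and C3 is the terminal atom, with a formal negative charge. The geometries come from B3LYP-D3(BJ)/def2-SVP; the barriers, electronic energies in the gas phase, count from the minimum at the reactant end of the path. 65.7 kcal/mol at B3LYP-D3(BJ)/def2-SVP, 61.4 kcal/mol at ωB97M-V/def2-TZVP: this step's barrier moves by -4.3 kcal/mol between the two. Of its class 297 steps are computed alike: for them that move has a median of -1.9 kcal/mol, and eight of ten lie between -5.2 kcal/mol and +5.7 kcal/mol: this step lies inside that span. The class's median move, -1.9 kcal/mol, is smaller than the allowance, so it is the allowance that counts; the barrier at ωB97M-V/def2-TZVP of a next step computed alike is estimated by its barrier at B3LYP-D3(BJ)/def2-SVP with the class's median added, give or take 7.6 kcal/mol: the sum lay that near in eight of ten or more of the steps counted. 4.3 kcal/mol is this step's miss with nothing added, 2.4 kcal/mol its miss with the median added (65.7 kcal/mol gives 63.8 kcal/mol, against 61.4 kcal/mol at ωB97M-V/def2-TZVP); the second is within the allowance. The 297 steps counted include this step.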